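The forecaster had before it only the drawn structures, the list of bonds that change, and the level and medium of the question; no energy, length or bond order of the calculation was available to it. The reactant `C=[N:6][CH2:7][C:5](C)(N)[O:4]C` carries on C5 a methyl group, an amino group and the methoxy oxygen O4, and C5 is joined to the methylene carbon C7, which bears the imine nitrogen N6. In the product `C=[N:6][C:5](C)(N)[CH2:7][O:4]C` the two heteroatoms have changed places across the bond between C5 and C7. C5-O4 breaks and C7-N6 breaks, while C5-N6 forms and C7-O4 forms. The four reacting atoms make up a ring of four atoms at the transition state.

The forecaster reasoned that the same kinds of bond are traded for one another, so that the barrier should come from the poor overlap in the four-centre array. It expected the amino group on C5 to support a developing positive charge as the oxygen departs, and it expected O4 to take up negative character while bridging toward the methylene carbon. The forecaster thought that this polarisation would make the exchange cheaper than without these groups, but that the exchange would still be costly. For the geometry, the forecaster pictured the oxygen bridging the two carbons, with both of its contacts stretched. It guessed that the departing contact to C5 would be the shorter of the two. With both pairs of bonds pictured as partly made and partly broken, the transition state was expected to be central.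

The geometry comes first. In the reactant minimum the optimised structure has C5-O4 at 1.45 Å at the reactant end of the path and C7-N6 at 1.44 Å. At the saddle point the departing oxygen is found with C5-O4 at 2.23 Å at the transition state. The forecast of 2.05 Å for C5-O4 was 0.18 Å too short. On the methylene side of the bridge stands C7-O4 at 1.86 Å. For this new contact, the forecast of 2.15 Å for C7-O4 was 0.29 Å too long. The nitrogen's two contacts complete the ring, with C7-N6 at 2.06 Å and C5-N6 at 2.38 Å. The vibrational analysis yields a single imaginary frequency of 721i cm-1; of the stretching of the four forming and breaking bonds in the imaginary mode, C7-O4 makes up 47%, and of the stretching of the four forming and breaking bonds in the imaginary mode, C7-N6 makes up 48%.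

How far has each bond come? Here the bond orders are of Wiberg's kind, in the IAO basis and the charges are IAO charges, at B3LYP-D3(BJ)/def2-SVP. On the breaking side, C5-O4 stands at 87% of its change in bond order at the transition state, and C7-N6 stands at 65% of its change in bond order. On the forming side, C7-O4 stands at 42% of its change in bond order, and C5-N6 stands at 13% of its change in bond order. Over the whole ring, the four forming and breaking bonds have made 52% of their change in bond order on average. On the place of the saddle point along the path, the blind forecast that the transition state would be central holds: this is a central transition state.

The energies remain, and a convention is needed: unless something else is named, an energy here is an electronic energy at ωB97M-V/def2-TZVP on geometries from B3LYP-D3(BJ)/def2-SVP in the gas phase, and a barrier is counted from the minimum at the reactant end of the path. The two minima are separated by a reaction energy of 2.7 kcal/mol in electronic energy between the minima at the two ends of the path at ωB97M-V/def2-TZVP//B3LYP-D3(BJ)/def2-SVP in the gas phase. The climb to the four-membered saddle point comes out as an 82.5 kcal/mol barrier in electronic energy above the minimum at the reactant end of the path at ωB97M-V/def2-TZVP//B3LYP-D3(BJ)/def2-SVP in the gas phase. The blind forecast of 42.0 kcal/mol for the barrier in electronic energy above the minimum at the reactant end of the path at ωB97M-V/def2-TZVP//B3LYP-D3(BJ)/def2-SVP in the gas phase was 40.5 kcal/mol too low.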